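Let us put the step on the board and read it from left to right: `COC(=O)C[C:2]#[N+:9][S-:7].CO[CH:6]=[CH2:5]>>COC(=O)C[C:2]1=[N:9][S:7][CH2:5][C@@H:6]1OC`.

Seeing these structures, the forecaster thought of a linear dipole adding across a carbon-carbon double bond, with an ester-bearing methylene on the carbon end of that dipole. The step drawn here, read from left to right, is a 1,3-dipolar cycloaddition of a nitrile sulfide to an alkene. Partner A is `COC(=O)C[C:2]#[N+:9][S-:7]`, which bears C2, S7 and N9, and partner B is `[CH2:5]=[CH:6]OC`, which bears C5 and C6.

We can read a good deal off the drawing. Two bonds form, C2-C6 and S7-C5. C6-C5 drops to a single bond, and C2-N9 is triple on the left of the arrow and double on the right. The methoxy group stands on C6, and the ester-bearing methylene stands on C2. The product holds a five-membered ring.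

Now the climb. The forecaster reasoned that the methoxy group on C6 would raise the occupied orbital of partner B. It reasoned that this orbital would then interact more strongly with the empty orbital of the dipole on C2. The forecaster expected the saturated ester methylene to do little beyond slightly lowering the orbitals of partner A. The forecaster reasoned that the lost methoxy conjugation at C6 should cost something. The forecaster judged the barrier from that balance.

Then the distances at the saddle point. The forecaster reasoned that C2-C6 would profit from the polarization of partner B (a mistake, since the methoxy group makes C5, not C6, the nucleophilic carbon) and from being the stronger, shorter bond. That, the forecaster thought, should keep this distance tight. The forecaster reasoned that S7-C5 would stay wider, since that bond would be longer at equilibrium and would join two soft, diffuse centers.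

Last comes the look of the saddle point. The forecaster expected an early transition state with both bonds still stretched, since it reasoned that the dipole would be highly reactive and the step strongly exothermic.

Now we go to the calculation, starting at the carbon end of the dipole. The optimised saddle point has C2-C6 at 2.19 Å at the transition state. The forecast of 2.22 Å for C2-C6 was 0.03 Å too long, which counts as a hit. We look across to the sulfur side, where the structure has S7-C5 at 2.69 Å. The forecast of 2.60 Å for S7-C5 was 0.09 Å too short, which counts as a hit. The new bonds settle at C2-C6 at 1.53 Å at the product end of the path and S7-C5 at 1.85 Å.

How far have the bonds come at the saddle point? By bond order is meant the Wiberg bond order in the IAO basis, by charge the IAO charge, at B3LYP-D3(BJ)/def2-SVP. Along the path the bonds change in one stage. The optimised structure has C2-C6 with a bond order of 0.31 at the transition state and S7-C5 with a bond order of 0.29. On the multiple bonds of the partners we find C2-N9 with a bond order of 2.14 and C6-C5 with a bond order of 1.55. C2-C6 has covered 33% of the way to its product bond order, and S7-C5 has covered 30% of the way to its product bond order. The two forming bonds have made 31% of their change in bond order on average. The blind forecast that the transition state would be early holds: this is an early transition state.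

Charge is worth a glance at the sulfur end of the dipole. The calculation has -0.13 e on S7 at the reactant end of the path and then 0.02 e on S7 at the transition state.

That leaves the energies on the board. The level is B3LYP-D3(BJ)/def2-TZVP//B3LYP-D3(BJ)/def2-SVP in the gas phase and the energies are given in electronic energy, unless something else is named; a barrier is counted from the complex of the two partners. For the whole step we write down a reaction energy of -31.6 kcal/mol in electronic energy between the minima at the two ends of the path at B3LYP-D3(BJ)/def2-TZVP//B3LYP-D3(BJ)/def2-SVP in the gas phase. For the climb itself we write down a barrier in electronic energy above the complex of the two partners at B3LYP-D3(BJ)/def2-TZVP//B3LYP-D3(BJ)/def2-SVP in the gas phase that comes to 16.9 kcal/mol. The blind forecast of 14.0 kcal/mol for the barrier in electronic energy above the complex of the two partners at B3LYP-D3(BJ)/def2-TZVP//B3LYP-D3(BJ)/def2-SVP in the gas phase was 2.9 kcal/mol too low. This step's reaction energy is better taken from ωB97M-V/def2-TZVP, which on the same geometries gives -41.6 kcal/mol.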